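`C[Si](C)(C)[C:7]1=[CH:3][CH2:6][C:2](=[O:8])[CH2:9]1`

Bonds to track: C6-C2 and C9-C2, both in `C[Si](C)(C)[C:7]1=[CH:3][CH2:6][C:2](=[O:8])[CH2:9]1>>C[Si](C)(C)[C:7]([CH:3]=[CH2:6])=[CH2:9].[C-:2]#[O+:8]`.

The step drawn here, read from left to right, is a cheletropic loss of carbon monoxide from a cyclic ketone to a diene.

The left side is one molecule, a cyclic ketone with a five-membered ring. By label: C2 is the carbonyl carbon, double-bonded to O8 and flanked by C6 and C9. C6 and C9 each carry two hydrogens. C6 is joined to C3 and C9 to C7, and C3 and C7 share the ring's double bond. C3 carries one hydrogen, C7 a trimethylsilyl group.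

The right side has two molecules. C6-C2 breaks and C9-C2 breaks, and C2 leaves with O8 as carbon monoxide, drawn with a triple bond, a formal negative charge on C2 and a formal positive charge on O8. The other product is an open-chain diene. In it, C6-C3 rises to a double bond, C7-C9 rises to a double bond, and C3-C7 drops to a single bond. C6 and C9 are its two methylene ends, and the trimethylsilyl group stands on the inner carbon C7, next to C9. No pair of atoms bonded on the right was unbonded on the left.

Both levels are run on one set of geometries, from B3LYP-D3(BJ)/def2-SVP; each reaction energy is taken between the separate, relaxed molecules of the two sides; all energies are electronic energies in the gas phase. This step's reaction energy reads 31.0 kcal/mol at B3LYP-D3(BJ)/def2-SVP and 25.1 kcal/mol at B3LYP-D3(BJ)/def2-TZVP: the reaction energy shifts by -5.9 kcal/mol. Among the 454 steps counted for this class, the shift has a median of -6.3 kcal/mol, eight of ten from -6.9 kcal/mol to -5.6 kcal/mol; among those counted, this step lies inside that span. As to a further step of the class, take 6.3 kcal/mol off its reaction energy at B3LYP-D3(BJ)/def2-SVP to estimate the one at B3LYP-D3(BJ)/def2-TZVP, give or take 0.7 kcal/mol, as far as that span reaches from the median; it is the shift's spread that the margin measures: how near either level comes to the true value is another matter. Worked on this step, 31.0 kcal/mol less 6.3 kcal/mol makes 24.7 kcal/mol; the value computed at B3LYP-D3(BJ)/def2-TZVP is 25.1 kcal/mol, 0.4 kcal/mol away, inside the margin.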